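`C[C:7]1=[C:1](c2ccc(Cl)cc2)[N:5](C)[C:3](=[O:8])[C:9]1=O`

A: Start with the groups. C1 carries a para-chlorophenyl ring, and N5 and C7 each carry a methyl group. C3 is a carbonyl carbon bonded to N5, and C9 is a second carbonyl carbon bonded to C3 and C7. The ring has five members.

B: Write out the step.

A: The step as drawn is `C[C:7]1=[C:1](c2ccc(Cl)cc2)[N:5](C)[C:3](=[O:8])[C:9]1=O>>C[C:7](/[C:1](c1ccc(Cl)cc1)=[N:5]/C)=[C:9]=O.[C-:3]#[O+:8]`.

As drawn, from left to right, this step is a loss of carbon monoxide from a pyrrole-2,3-dione to an imidoylketene.

B: Which bonds change in the drawing?

A: N5-C3 and C3-C9 break, and C3 leaves with O8 as carbon monoxide. N5-C1 rises to a double bond. C7-C1 drops to a single bond. C9-C7 rises to a double bond, and C9 ends as the central carbon of the ketene.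

B: What would one expect of the barrier from these structures?

A: The forecaster pictured one concerted fragmentation with little charge separation. It reasoned that the nitrogen lone pair would start a cyclic electron flow. It thought that the aryl group would stabilise the developing imine. It reasoned that no group would pay for breaking two sigma bonds to a carbonyl carbon in one step.

B: And the overall energy balance?

A: The forecaster reasoned that the products would lose the amide conjugation and one carbon-carbon sigma bond. It argued that they would gain the strong triple bond of carbon monoxide, a ketene and a conjugated imine. It expected the fragmentation to be uphill in electronic energy.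

B: Now the calculation. What are the terms?

A: Unless something else is named, an energy here is an electronic energy at ωB97M-V/def2-TZVP on geometries from B3LYP-D3(BJ)/def2-SVP in the gas phase, and a barrier is counted from the reactant at its lowest located minimum.

B: How high is the saddle point, then?

A: The calculation finds a barrier of 47.7 kcal/mol in electronic energy above the reactant at its lowest located minimum at ωB97M-V/def2-TZVP//B3LYP-D3(BJ)/def2-SVP in the gas phase.

The blind forecast of 40.0 kcal/mol for the barrier in electronic energy above the reactant at its lowest located minimum at ωB97M-V/def2-TZVP//B3LYP-D3(BJ)/def2-SVP in the gas phase came out 7.7 kcal/mol too low.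

B: What do other levels give on the same structures?

A: With the saddle point and the minima on both sides kept as optimised at B3LYP-D3(BJ)/def2-SVP, the barrier in electronic energy above the reactant at its lowest located minimum in the gas phase comes to 50.5 kcal/mol at B3LYP-D3(BJ)/def2-SVP, 48.3 kcal/mol at B3LYP/6-31G(d), 45.3 kcal/mol at B3LYP-D3(BJ)/def2-TZVP, 47.5 kcal/mol at M06-2X/6-311+G(d,p) and 47.7 kcal/mol at ωB97M-V/def2-TZVP.

B: Measured against the level of the geometries, what are the shifts?

A: Taking them one at a time, in electronic energy in the gas phase, the change from B3LYP-D3(BJ)/def2-SVP to B3LYP/6-31G(d)//B3LYP-D3(BJ)/def2-SVP lowers the barrier, counted from the reactant at its lowest located minimum, by 2.2 kcal/mol. Next, in electronic energy in the gas phase, the change from B3LYP-D3(BJ)/def2-SVP to B3LYP-D3(BJ)/def2-TZVP//B3LYP-D3(BJ)/def2-SVP lowers the barrier, counted from the reactant at its lowest located minimum, by 5.2 kcal/mol. Then, in electronic energy in the gas phase, the change from B3LYP-D3(BJ)/def2-SVP to M06-2X/6-311+G(d,p)//B3LYP-D3(BJ)/def2-SVP lowers the barrier, counted from the reactant at its lowest located minimum, by 3.0 kcal/mol.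

B: And with a continuum around the molecule?

A: Going from the gas phase to a conductor-like polarizable continuum model of acetonitrile at B3LYP-D3(BJ)/def2-SVP, in electronic energy, raises the barrier, counted from the reactant at its lowest located minimum, by 5.0 kcal/mol, and going from the gas phase to the SMD (solvation model based on density) continuum model of acetonitrile at B3LYP-D3(BJ)/def2-SVP, in electronic energy, raises the barrier, counted from the reactant at its lowest located minimum, by 6.7 kcal/mol.

B: The other solvent?

A: Going from the gas phase to a conductor-like polarizable continuum model of toluene at B3LYP-D3(BJ)/def2-SVP, in electronic energy, raises the barrier, counted from the reactant at its lowest located minimum, by 2.7 kcal/mol, and going from the gas phase to the SMD (solvation model based on density) continuum model of toluene at B3LYP-D3(BJ)/def2-SVP, in electronic energy, raises the barrier, counted from the reactant at its lowest located minimum, by 4.5 kcal/mol.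

B: Where does the step lead?

A: The step has a reaction energy in electronic energy between the minima at the two ends of the path at ωB97M-V/def2-TZVP//B3LYP-D3(BJ)/def2-SVP in the gas phase that comes to 32.4 kcal/mol. It also has a reaction energy in electronic energy between the minima at the two ends of the path at B3LYP-D3(BJ)/def2-SVP in the gas phase that comes to 41.6 kcal/mol. The separated products give a reaction energy in electronic energy between the separate, relaxed molecules of the two sides at ωB97M-V/def2-TZVP//B3LYP-D3(BJ)/def2-SVP in the gas phase that comes to 32.2 kcal/mol.

The blind forecast of 18.0 kcal/mol for the reaction energy in electronic energy between the separate, relaxed molecules of the two sides at ωB97M-V/def2-TZVP//B3LYP-D3(BJ)/def2-SVP in the gas phase came out 14.2 kcal/mol too low.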